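I take the step as drawn: `CO[c:6]1[cH:3][cH:5]o[cH:2]1.Brc1ccc(C[CH:8]=[O:4])cc1>>CO[C:6]1=[CH:3][C@H:5]2O[C@@H:2]1[O:4][C@H:8]2Cc1ccc(Br)cc1`.

The forecaster thought of a diene straight away. C2 and C5 would be its two ends, flanking the ring oxygen. It thought of the aldehyde carbon and its oxygen as the two-atom partner.

As drawn, from left to right, this step is a hetero-Diels-Alder reaction of a diene with a heterodienophile.

Partner A is `CO[c:6]1[cH:3][cH:5]o[cH:2]1`, which bears C2, C3, C5 and C6, and partner B is `[O:4]=[CH:8]Cc1ccc(Br)cc1`, which bears O4 and C8.

I read the drawing before anything else. Two bonds form: C5-C8 and C2-O4. C3-C6 rises to a double bond. C5-C3 drops to a single bond, and C6-C2 drops to a single bond too. C8-O4 drops to a single bond. The methoxy group stays on C6. C8 bears a methylene joined to a bromobenzene ring. The ring oxygen of partner A ends up as a bridge. I commit to that reading.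

Next comes the forecaster's logic. The forecaster reasoned that C8 would be the electrophilic end of the carbonyl, and mistook C5 for the nucleophilic end of the diene, which with the methoxy group on C6 is C2. It expected the carbon-carbon bond to be the shorter forming bond at the transition state. The forecaster reasoned that the ring oxygen and the methoxy group would stabilise positive character at C2, though it was probably mistaken about the methoxy group, which would sit on the middle carbon of the allyl unit and could not share that charge by resonance. It concluded that C2-O4 would lag and stay clearly longer.

The forecaster argued that the barrier would have to pay for the furan's lost stabilisation. It thought adding across a carbonyl without an acid catalyst would cost more on top. It expected the methoxy group to lower that cost somewhat. The forecaster concluded that the transition state would be central overall, given the uneven pair of new bonds and a largely intact furan.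

I open the calculation at the saddle point. It is endo, and its reacting atoms form a ring of six atoms. I look at its mode first. The structure has a single imaginary frequency of 468i cm-1. C5-C8 makes up 55% of the stretching of the two forming bonds in the imaginary mode, and C2-O4 makes up 45% of the stretching of the two forming bonds in the imaginary mode.

I start with the carbon-carbon contact. The optimised structure has C5-C8 measuring 1.82 Å at the transition state. The forecast of 2.05 Å for C5-C8 proved 0.23 Å too long.

The carbon-oxygen contact comes next, with C2-O4 measuring 2.05 Å. The forecast of 2.40 Å for C2-O4 proved 0.35 Å too long.

I set these beside the finished bonds, C5-C8 measuring 1.57 Å at the product end of the path and C2-O4 measuring 1.45 Å.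

Lengths alone leave me unsure how far each bond has travelled, so I need a second measure. The charges are IAO charges and the bond orders are of Wiberg's kind, in the IAO basis, at B3LYP-D3(BJ)/def2-SVP. The two new bonds show a C5-C8 bond order of 0.63 at the transition state and a C2-O4 bond order of 0.35. C5-C8 stands at 67% of its change in bond order, and C2-O4 stands at 38% of its change in bond order. On average the two forming bonds stand at 52% of their change in bond order. The balance between them comes to a synchronicity of 0.73 at the transition state.

The blind forecast that the transition state would be central holds: the transition state is central.

C5-C8 is further along than C2-O4 at the transition state. Along the path the bonds change in one stage.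

The old ring bonds stand at a C3-C6 bond order of 1.50 at the transition state, a C5-C3 bond order of 1.19 and a C6-C2 bond order of 1.20. The carbonyl shows a C8-O4 bond order of 1.32.

Now I follow the charge between the two molecules. Partner A has given up 0.32 e of charge at the transition state, and partner B has taken up 0.32 e of charge at the transition state.

Energy is the last question. Energies are given in electronic energy at ωB97M-V/def2-TZVP//B3LYP-D3(BJ)/def2-SVP in the gas phase and a barrier is counted from the separated molecules, unless something else is named.

I begin with the cost of reshaping the partners. The electronic distortion energy of partner A at B3LYP-D3(BJ)/def2-SVP in the gas phase, 30.5 kcal/mol, is larger than that of partner B, 22.9 kcal/mol. Against that stands an electronic interaction energy of -34.3 kcal/mol between the two distorted partners at the transition state at B3LYP-D3(BJ)/def2-SVP in the gas phase.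

For the whole step, the calculation has a reaction energy of -5.6 kcal/mol between the separate, relaxed molecules of the two sides, in electronic energy at ωB97M-V/def2-TZVP//B3LYP-D3(BJ)/def2-SVP in the gas phase.

Then the height of the pass. Keeping the structures of the saddle point and of the minima on both sides as B3LYP-D3(BJ)/def2-SVP gave them, the barrier in electronic energy above the separated molecules in the gas phase is 19.2 kcal/mol at B3LYP-D3(BJ)/def2-SVP, 23.5 kcal/mol at B3LYP-D3(BJ)/def2-TZVP, 19.0 kcal/mol at PBE0-D3(BJ)/def2-TZVP, 21.0 kcal/mol at ωB97X-D/def2-SVP and 22.6 kcal/mol at ωB97M-V/def2-TZVP. The blind forecast of 28.0 kcal/mol for the barrier in electronic energy above the separated molecules at ωB97M-V/def2-TZVP//B3LYP-D3(BJ)/def2-SVP in the gas phase proved 5.4 kcal/mol too high.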